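In `C[C:4]1=[CH:9]C[CH:6]=[CH:8]1.FC(F)C[CH:3]=[O:7]>>C[C:4]1=[CH:8][C@@H:6]2C[C@H:9]1[O:7][C@H:3]2CC(F)F`, a methyl group sits on C4, next to the ring end C9, and a methylene group links C9 to the other ring end, C6. The aldehyde carbon C3 carries a methylene group, and that group carries a difluoromethyl group. Two bonds form, C6-C3 and C9-O7. C3-O7 drops to a single bond, C4-C9 and C6-C8 drop to single bonds, and C8-C4 rises to a double bond. On this exo path the reacting atoms form a ring of six atoms at the transition state.

The step drawn here, read from left to right, is a hetero-Diels-Alder reaction of a diene with a heterodienophile.

What should the barrier be, judging from these structures alone? The forecaster reasoned that an aldehyde would be a reluctant partner for a neutral diene. It reasoned that a ring locked in the reactive geometry should pull the barrier down. The difluoromethyl group should make C3 more electrophilic, and the methyl group on C4 should push density into the diene.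

What should the overall energy be? The forecaster reasoned that two pi bonds would give way to two sigma bonds, one of them a strong carbon-oxygen bond. It expected the lost carbonyl pi bond and the one-carbon bridge to cost energy. The forecaster concluded that the step would run downhill.

How high is the climb? The setting, unless another is named: electronic energy, ωB97M-V/def2-TZVP//B3LYP-D3(BJ)/def2-SVP, the gas phase, with a barrier measured from the separated molecules. The calculation gives a 19.6 kcal/mol barrier at ωB97M-V/def2-TZVP//B3LYP-D3(BJ)/def2-SVP in the gas phase, in electronic energy, above the separated molecules. The blind forecast of 24.0 kcal/mol for the barrier in electronic energy above the separated molecules at ωB97M-V/def2-TZVP//B3LYP-D3(BJ)/def2-SVP in the gas phase proved 4.4 kcal/mol too high.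

What happens to that figure as the kind of energy changes? Zero-point energy is the vibrational energy that a molecule keeps even at its lowest level. With that term included, the saddle point comes out with a 21.9 kcal/mol barrier at ωB97M-V/def2-TZVP//B3LYP-D3(BJ)/def2-SVP in the gas phase, in electronic energy with zero-point energy, above the separated molecules. Enthalpy comes next, with a 21.1 kcal/mol barrier at ωB97M-V/def2-TZVP//B3LYP-D3(BJ)/def2-SVP in the gas phase, in enthalpy, above the separated molecules. The harmonic treatment of free energy brings a 34.9 kcal/mol barrier at ωB97M-V/def2-TZVP//B3LYP-D3(BJ)/def2-SVP in the gas phase, in free energy (harmonic, 1 atm), above the separated molecules. Treating the low modes after Grimme brings a 35.6 kcal/mol barrier at ωB97M-V/def2-TZVP//B3LYP-D3(BJ)/def2-SVP in the gas phase, in free energy (low modes after Grimme, 1 atm), above the separated molecules. The standard state is the last term to vary. The harmonic treatment then has a 33.0 kcal/mol barrier at ωB97M-V/def2-TZVP//B3LYP-D3(BJ)/def2-SVP in the gas phase, in free energy (harmonic, 1 M), above the separated molecules. The low modes after Grimme then have a 33.7 kcal/mol barrier at ωB97M-V/def2-TZVP//B3LYP-D3(BJ)/def2-SVP in the gas phase, in free energy (low modes after Grimme, 1 M), above the separated molecules.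

From where is the barrier counted? Every figure so far starts at the separated molecules. The two molecules also form a complex, the minimum at the reactant end of the path. Counted from that complex, the calculation has a 24.7 kcal/mol barrier at ωB97M-V/def2-TZVP//B3LYP-D3(BJ)/def2-SVP in the gas phase, in electronic energy, above the complex of the two partners. Free energy from the same start comes to a 27.6 kcal/mol barrier at ωB97M-V/def2-TZVP//B3LYP-D3(BJ)/def2-SVP in the gas phase, in free energy (low modes after Grimme, 1 atm), above the complex of the two partners.

Where does the step lead? The calculation ends on a -15.0 kcal/mol reaction energy at ωB97M-V/def2-TZVP//B3LYP-D3(BJ)/def2-SVP in the gas phase, in electronic energy, between the separate, relaxed molecules of the two sides. As for that overall energy, the blind forecast of -14.0 kcal/mol for the reaction energy in electronic energy between the separate, relaxed molecules of the two sides at ωB97M-V/def2-TZVP//B3LYP-D3(BJ)/def2-SVP in the gas phase proved 1.0 kcal/mol too high, which counts as a hit. The path itself has a -9.9 kcal/mol reaction energy at ωB97M-V/def2-TZVP//B3LYP-D3(BJ)/def2-SVP in the gas phase, in electronic energy, between the minima at the two ends of the path. The same path also shows a -5.5 kcal/mol reaction energy at B3LYP-D3(BJ)/def2-SVP in the gas phase, in electronic energy, between the minima at the two ends of the path.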